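Which bonds have to be made and broken to get from the two molecules on the left of `Cl/[CH:6]=[CH:1]/[CH:7]=[CH2:5].C1CC1[CH:3]=[O:9]>>Cl[C@H:6]1[CH:1]=[CH:7][CH2:5][C@H:3](C2CC2)[O:9]1` to the ring on the right?

The step drawn here, read from left to right, is a hetero-Diels-Alder reaction of a diene with a heterodienophile.

Two bonds have to be made. C5-C3 forms between the methylene end of the chain and the carbonyl carbon, and C6-O9 forms between the chlorine-bearing carbon and the carbonyl oxygen. No bond breaks outright. C3-O9 drops to a single bond, C5-C7 drops to a single bond and C1-C6 drops to a single bond, while C7-C1 rises to a double bond.

Now the molecules themselves. The diene is a chain of four carbons in the sequence C6, C1, C7, C5. C6 carries a chlorine and a hydrogen, and the chlorine is drawn trans to C7 across the double bond to C1. The other molecule is cyclopropanecarbaldehyde, in which C3 carries a hydrogen and the cyclopropyl group and is double-bonded to O9. The product is a ring of six atoms, one oxygen and five carbons, running O9, C6, C1, C7, C5, C3. In it, C6 bears chlorine and hydrogen, C3 bears cyclopropyl and hydrogen, and C5 is a methylene group. Both C6 and C3 are drawn with a defined configuration.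

Reaction energies are differences between the separate, relaxed molecules of the two sides; all energies are electronic energies in the gas phase; both levels are run on one set of geometries, from B3LYP-D3(BJ)/def2-SVP. For this step the calculation gives a reaction energy of -22.2 kcal/mol at B3LYP/def2-SVP and of -29.3 kcal/mol at B3LYP-D3(BJ)/def2-SVP; that is a shift of -7.1 kcal/mol. For this class (648 counted steps), the shift has a median of -6.7 kcal/mol, eight of ten from -8.3 kcal/mol to -5.1 kcal/mol; this step is among those counted and lies inside that span. For a further step in this class, take 6.7 kcal/mol off the value at B3LYP/def2-SVP, and the result estimates that step's reaction energy at B3LYP-D3(BJ)/def2-SVP, usually to within 1.6 kcal/mol, that span's farthest reach from its median; such a margin covers the move from one level to the other and says nothing of the error left at the second. Applied to this step, the rule turns -22.2 kcal/mol into -28.9 kcal/mol (less 6.7 kcal/mol), against -29.3 kcal/mol at B3LYP-D3(BJ)/def2-SVP; the two values lie 0.4 kcal/mol apart, inside the margin.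

How often such an estimate holds was counted on some computed cases of the class; for further cases it may hold less often.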